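In `COC[NH2+:5][BH3-:7].C/[N:2]=[CH:9]/CC(F)F>>COC[NH:5][BH2:7].C[NH:2][CH2:9]CC(F)F`, N5 carries H5, a methoxymethyl group and B7, and it bears the positive formal charge; B7 carries H7 and two other hydrogens, and it bears the negative one. In the imine, N2 carries a methyl group and stands doubly bonded to C9, which holds one hydrogen and a difluoroethyl group. The step drawn here, read from left to right, is a transfer of two hydrogens from an amine borane to an imine. H5 moves from N5 to N2 and H7 moves from B7 to C9, so H5-N2 and H7-C9 form, H5-N5 and B7-H7 break, and C9-N2 drops to a single bond. How high is the saddle point between these two ends? Which number does it take when the kind of energy changes, and when the count starts from another point?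

Unless something else is named, barriers are counted from the separated molecules and given in electronic energy, in the gas phase, at ωB97M-V/def2-TZVP//B3LYP-D3(BJ)/def2-SVP. The calculation finds a barrier that comes to 13.5 kcal/mol in electronic energy above the separated molecules at ωB97M-V/def2-TZVP//B3LYP-D3(BJ)/def2-SVP in the gas phase. Zero-point energy is the first term to enter, and it brings a barrier that comes to 12.1 kcal/mol in electronic energy with zero-point energy above the separated molecules at ωB97M-V/def2-TZVP//B3LYP-D3(BJ)/def2-SVP in the gas phase. Next comes a barrier that comes to 11.3 kcal/mol in enthalpy above the separated molecules at ωB97M-V/def2-TZVP//B3LYP-D3(BJ)/def2-SVP in the gas phase. The free energy of activation is the difference in free energy between the saddle point and the chosen starting point, the quantity that stands in the exponent of the rate constant of transition-state theory. This saddle point has a barrier that comes to 25.0 kcal/mol in free energy (harmonic, 1 atm) above the separated molecules at ωB97M-V/def2-TZVP//B3LYP-D3(BJ)/def2-SVP in the gas phase. The treatment of the low modes is the next setting to vary, and here it yields a barrier that comes to 25.7 kcal/mol in free energy (low modes after Grimme, 1 atm) above the separated molecules at ωB97M-V/def2-TZVP//B3LYP-D3(BJ)/def2-SVP in the gas phase. The standard state is the last setting. With the harmonic modes, the change of standard state yields a barrier that comes to 23.1 kcal/mol in free energy (harmonic, 1 M) above the separated molecules at ωB97M-V/def2-TZVP//B3LYP-D3(BJ)/def2-SVP in the gas phase. With the low modes treated as before, it yields a barrier that comes to 23.8 kcal/mol in free energy (low modes after Grimme, 1 M) above the separated molecules at ωB97M-V/def2-TZVP//B3LYP-D3(BJ)/def2-SVP in the gas phase.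

Every count so far starts from the separated molecules. The two partners also form a complex, the minimum at the reactant end of the path, and that minimum is a second zero. From it the calculation reaches a barrier that comes to 19.6 kcal/mol in electronic energy above the complex of the two partners at ωB97M-V/def2-TZVP//B3LYP-D3(BJ)/def2-SVP in the gas phase. Beside it stands a barrier that comes to 20.6 kcal/mol in free energy (harmonic, 1 atm) above the complex of the two partners at ωB97M-V/def2-TZVP//B3LYP-D3(BJ)/def2-SVP in the gas phase. How far apart do the two zeros lie? Counted from the complex of the two partners the barrier in electronic energy at B3LYP-D3(BJ)/def2-SVP in the gas phase is 10.1 kcal/mol higher than counted from the separated molecules. The depth of the complex is no sharp number here: in a double-zeta basis close partners borrow each other's basis functions, and that lowers both the complex and the transition state by a few kcal/mol against the separated molecules.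

Where does the step lead? The step has a reaction energy of -23.7 kcal/mol in electronic energy between the minima at the two ends of the path at B3LYP-D3(BJ)/def2-SVP in the gas phase. The path ends with a reaction energy of -25.1 kcal/mol in electronic energy between the minima at the two ends of the path at ωB97M-V/def2-TZVP//B3LYP-D3(BJ)/def2-SVP in the gas phase.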